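`CS[C:2]([O:6][CH2:4][CH:5]=[C:1](C)C)=[S:3]`

In the starting material, C2 carries a methylthio group, a doubly bonded sulfur S3 and the oxygen O6, and the chain on O6 ends at C1 with two methyl groups: the drawing runs from `CS[C:2]([O:6][CH2:4][CH:5]=[C:1](C)C)=[S:3]` to `CS[C:2](=[O:6])[S:3][C:1](C)(C)[CH:5]=[CH2:4]`. As drawn, from left to right, this step is a [3,3] rearrangement of an O-allylic thiono compound to the S-allylic thiolo compound, drawn as one step. On the left, O6 is joined by single bonds to C2 and to the methylene carbon C4. C4 is bonded to C5, which bears one hydrogen and is double-bonded to C1, and C1 bears no hydrogen. S3 is bonded to C2 alone. On the right, C2 is a carbonyl carbon, double-bonded to O6 and singly bonded to S3. S3 links C2 to C1, and C1 has four neighbours: S3, C5 and the two methyl carbons. C5 and C4 make up a vinyl group, with C4 as its methylene end. The new bond is S3-C1, and the bond that is gone is O6-C4. C2-O6 rises to a double bond and S3-C2 drops to a single bond. C4-C5 rises to a double bond and C5-C1 drops to a single bond. C1, the carbon that takes up sulfur, is the one with the methyl groups; C4, the carbon that gives up oxygen, bears two hydrogens. Both levels are run on one set of geometries, from B3LYP-D3(BJ)/def2-SVP; each reaction energy is taken between the reactant and the product, each at its lowest located minimum; all energies are electronic energies in the gas phase. For this step the calculation gives a reaction energy of -7.9 kcal/mol at B3LYP-D3(BJ)/def2-SVP and of -9.2 kcal/mol at B3LYP-D3(BJ)/def2-TZVP; that is a shift of -1.3 kcal/mol. Within the class, over 367 counted steps, the median shift is -2.3 kcal/mol and eight of ten fall between -2.7 kcal/mol and -1.8 kcal/mol; among those counted, this step lies over that span. As to a further step of the class, the estimate of the reaction energy at B3LYP-D3(BJ)/def2-TZVP is the value at B3LYP-D3(BJ)/def2-SVP less 2.3 kcal/mol, give or take 0.5 kcal/mol, that span's farthest reach from its median; the margin is on the shift between the two levels alone, not on how accurate either level is. This step by the rule: -7.9 kcal/mol less 2.3 kcal/mol comes to -10.2 kcal/mol; the calculation at B3LYP-D3(BJ)/def2-TZVP has -9.2 kcal/mol, 1.0 kcal/mol away, outside the margin; taken over unchanged, the value at B3LYP-D3(BJ)/def2-SVP would lie 1.3 kcal/mol from the one at B3LYP-D3(BJ)/def2-TZVP.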